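`[F-:5].CC(C)[S@+:9](C)[CH3:6]`

Two bonds change in this step: F5-C6 forms and C6-S9 breaks. The fluoride `[F-]` arrives as a free anion. Its partner is the sulfonium cation `CC(C)[S+:9](C)[CH3:6]`, in which S9 carries the positive charge, two methyl groups and an isopropyl group. C6 is one of those methyl carbons. On the product side stand `CF` and the neutral sulfide `CSC(C)C`, so the two charges of the starting materials cancel as the methyl group changes hands. With labels the whole step is `[F-:5].CC(C)[S@+:9](C)[CH3:6]>>[F:5][CH3:6].CC(C)[S:9]C`.

As a bench chemist I want one number from such a result: how high is the hill? Yet two questions come up as soon as I ask. From which starting point is the height counted? And how does the number depend on the method applied to the same geometries?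

The convention comes before any number: the level is ωB97M-V/def2-TZVP//B3LYP-D3(BJ)/ma-def2-SVP (with p functions on hydrogen) in a conductor-like polarizable continuum model of acetonitrile and the energies are given in electronic energy, unless something else is named; a barrier is counted from the separated molecules; the geometries were optimised in that medium too.

For fluoride and sulfonium ion taken apart, the computed result is a barrier in electronic energy above the separated molecules at ωB97M-V/def2-TZVP//B3LYP-D3(BJ)/ma-def2-SVP (with p functions on hydrogen) in a conductor-like polarizable continuum model of acetonitrile that comes to 11.5 kcal/mol.

What does the count give when anion and cation have already met? The calculation then finds a barrier in electronic energy above the complex of the two partners at ωB97M-V/def2-TZVP//B3LYP-D3(BJ)/ma-def2-SVP (with p functions on hydrogen) in a conductor-like polarizable continuum model of acetonitrile that comes to 24.9 kcal/mol.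

How far apart do the two zeros lie at the level used for the geometries themselves? There, counted from the complex of the two partners the barrier in electronic energy at B3LYP-D3(BJ)/ma-def2-SVP (with p functions on hydrogen) in a conductor-like polarizable continuum model of acetonitrile is 6.4 kcal/mol higher than counted from the separated molecules. One caution: in a basis of this size each partner borrows the other's basis functions once the two are close, which lowers the complex and the transition state by a few kcal/mol against the separated molecules (basis-set superposition).

What remains is the choice of method, with every structure kept as it is. Set side by side, on the geometries optimised at B3LYP-D3(BJ)/ma-def2-SVP (with p functions on hydrogen), the saddle point's and those of the minima on both sides, the barrier in electronic energy above the separated molecules in a conductor-like polarizable continuum model of acetonitrile comes to 14.9 kcal/mol at B3LYP-D3(BJ)/ma-def2-SVP (with p functions on hydrogen), 9.4 kcal/mol at B3LYP-D3(BJ)/def2-TZVP, 11.2 kcal/mol at PBE0-D3(BJ)/def2-TZVP and 11.5 kcal/mol at ωB97M-V/def2-TZVP.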